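In `CS(=O)(=O)[N:9]=[N+:8]=[N-:7].CC(=O)[C:4]#[CH:6]>>CC(=O)[c:4]1[n:7][n:8][n:9](S(C)(=O)=O)[cH:6]1` the bonds to be made are N9-C6 and N7-C4. No bond is drawn as broken outright: C6-C4, the triple bond of `[CH:6]#[C:4]C(C)=O`, and N9-N8 and N8-N7, the links of the azide chain in `CS(=O)(=O)[N:9]=[N+:8]=[N-:7]`, all stay on as bonds of the product's ring. That ring has five atoms: C4, N7, N8, N9 and C6. The acetyl group stands on C4, the methylsulfonyl group stands on N9, and C6 keeps its hydrogen.

As drawn, from left to right, this step is a 1,3-dipolar cycloaddition of an azide to an alkyne.

Where do the energies of this step come from? The saddle point and the minima on both sides were optimised at B3LYP-D3(BJ)/def2-SVP, and at the saddle point the reacting atoms form a ring of five atoms. Every other level named below is a single point on those geometries. How far does the barrier differ from level to level, and does the reaction energy differ as well?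

How high is the barrier at the level of the geometries? Here the level is B3LYP-D3(BJ)/def2-SVP in the gas phase, energies are told in electronic energy and a barrier is measured from the separated molecules, save where something else is named. The calculation gives a barrier of 12.3 kcal/mol in electronic energy above the separated molecules at B3LYP-D3(BJ)/def2-SVP in the gas phase. For the whole step it has a reaction energy that comes to -73.1 kcal/mol in electronic energy between the separate, relaxed molecules of the two sides at B3LYP-D3(BJ)/def2-SVP in the gas phase.

What does M06-2X/6-31G(d) make of these structures? On those geometries the calculation returns a barrier of 16.2 kcal/mol in electronic energy above the separated molecules at M06-2X/6-31G(d)//B3LYP-D3(BJ)/def2-SVP in the gas phase. The whole step then comes out with a reaction energy that comes to -77.0 kcal/mol in electronic energy between the separate, relaxed molecules of the two sides at M06-2X/6-31G(d)//B3LYP-D3(BJ)/def2-SVP in the gas phase. Going from B3LYP-D3(BJ)/def2-SVP to M06-2X/6-31G(d)//B3LYP-D3(BJ)/def2-SVP, in electronic energy in the gas phase, raises the barrier, counted from the separated molecules, by 3.9 kcal/mol.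

What of M06-2X/6-311+G(d,p), where only the basis set has changed? Here the saddle point stands at a barrier of 16.9 kcal/mol in electronic energy above the separated molecules at M06-2X/6-311+G(d,p)//B3LYP-D3(BJ)/def2-SVP in the gas phase. Reactants and product are separated by a reaction energy that comes to -71.8 kcal/mol in electronic energy between the separate, relaxed molecules of the two sides at M06-2X/6-311+G(d,p)//B3LYP-D3(BJ)/def2-SVP in the gas phase. Going from B3LYP-D3(BJ)/def2-SVP to M06-2X/6-311+G(d,p)//B3LYP-D3(BJ)/def2-SVP, in electronic energy in the gas phase, raises the barrier, counted from the separated molecules, by 4.6 kcal/mol.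

Which barrier belongs to M06-2X/def2-TZVP, the third basis set in the series? On the same geometries the calculation has a barrier of 20.2 kcal/mol in electronic energy above the separated molecules at M06-2X/def2-TZVP//B3LYP-D3(BJ)/def2-SVP in the gas phase. For the two sides it brings a reaction energy that comes to -68.0 kcal/mol in electronic energy between the separate, relaxed molecules of the two sides at M06-2X/def2-TZVP//B3LYP-D3(BJ)/def2-SVP in the gas phase. Going from B3LYP-D3(BJ)/def2-SVP to M06-2X/def2-TZVP//B3LYP-D3(BJ)/def2-SVP, in electronic energy in the gas phase, raises the barrier, counted from the separated molecules, by 7.9 kcal/mol.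

One level remains, and it keeps the basis set of the level before: what does ωB97X-D/def2-TZVP give? The saddle point now comes with a barrier of 19.9 kcal/mol in electronic energy above the separated molecules at ωB97X-D/def2-TZVP//B3LYP-D3(BJ)/def2-SVP in the gas phase. The whole step carries a reaction energy that comes to -70.1 kcal/mol in electronic energy between the separate, relaxed molecules of the two sides at ωB97X-D/def2-TZVP//B3LYP-D3(BJ)/def2-SVP in the gas phase. Going from B3LYP-D3(BJ)/def2-SVP to ωB97X-D/def2-TZVP//B3LYP-D3(BJ)/def2-SVP, in electronic energy in the gas phase, raises the barrier, counted from the separated molecules, by 7.6 kcal/mol.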